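The bonds to be made and broken, named by their atom labels, can be read from the reaction `C=[C:7]=[CH:1][CH:6](O)[CH2:5][CH3:2]>>[CH2:2]=[CH2:5].C=[CH:7]/[CH:1]=[CH:6]/O`. The bonds that change in this step: a carbon-hydrogen bond forms, a carbon-carbon bond breaks, a carbon-hydrogen bond breaks, two carbon-carbon single bonds become double bonds and a carbon-carbon double bond becomes a single bond; the members of its class, steps that start from one molecule, drawn from two public data sets and recomputed here, share this pattern. Membership goes by the changing bonds and by which of them share an atom, not by what else the molecule bears; the largest member has 10 non-hydrogen atoms. The reactant is an open-chain alcohol of six carbon atoms. An unlabelled terminal methylene carbon is double-bonded to C7, and C7 is double-bonded to C1, which makes C7 the middle carbon of an allene unit and leaves it with no hydrogen of its own. C1 bears one hydrogen and is singly bonded to C6. C6 bears the hydroxyl group and one hydrogen. C5 is a methylene carbon between C6 and C2, and C2 is the terminal methyl carbon, with H2 as one of its three hydrogens. The step starts from this one molecule and gives two. C2-H2 breaks and C7-H2 forms, which carries H2 from one end of the chain to the middle carbon of the allene unit. C5-C6 breaks, and the chain parts there. C7-C1 drops to a single bond. At the saddle point the reacting atoms H2, C2, C5, C6, C1 and C7 form a ring of six atoms. The new double bonds are C5-C2, in ethene `[CH2:2]=[CH2:5]`, and C6-C1, in `C=[CH:7]/[CH:1]=[CH:6]/O`, where C7 now bears the former H2. Gas phase, electronic energies, barriers from the minimum at the reactant end of the path; the geometries come from B3LYP-D3(BJ)/def2-SVP. At B3LYP/def2-SVP this step's barrier is 52.0 kcal/mol, at B3LYP-D3(BJ)/def2-SVP 50.7 kcal/mol: a move by -1.3 kcal/mol. Among the 50 steps of its class computed alike the median move is -1.0 kcal/mol; between -1.5 kcal/mol and -0.2 kcal/mol lie eight of ten: this step lies inside that span. In eight of ten or more of these steps the class's median, added to the barrier at B3LYP/def2-SVP, gave the barrier at B3LYP-D3(BJ)/def2-SVP to within 0.8 kcal/mol: on a next step of the class computed alike allow for that much. Taken as it is, this step's barrier at B3LYP/def2-SVP misses the one at B3LYP-D3(BJ)/def2-SVP by 1.3 kcal/mol; once the median is added the distance is 0.3 kcal/mol (the sum: 51.0 kcal/mol): within the allowance. This step is one of the 50 steps counted.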